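`CC(=O)O[C@@:7](C)([CH2:4][CH:6]=[CH2:8])[CH:5]=[CH2:3]`

If the group on C7 is acetoxy in one molecule and propanoyl in the other, how high is each barrier, and what differs at the transition state?

Let us begin with what the drawings give us. The two reactants are `C=CC[C@@](C)(C=C)OC(C)=O` for the acetoxy member and `C=CC[C@](C)(C=C)C(=O)CC` for the propanoyl member. The bonds that change are the same in both, and here is the reaction of the acetoxy member: `CC(=O)O[C@@:7](C)([CH2:4][CH:6]=[CH2:8])[CH:5]=[CH2:3]>>CC(=O)O/[C:7](C)=[CH:5]\[CH2:3][CH2:8][CH:6]=[CH2:4]`. C8-C3 forms and C4-C7 breaks, while C7-C5 rises to a double bond, C6-C4 rises to a double bond, C8-C6 drops to a single bond and C5-C3 drops to a single bond. At the transition state the reacting atoms form a ring of six atoms, a boat in both members.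

The varied group stands on C7, itself a reacting atom: C7 loses its bond to C4. In the acetoxy member an oxygen is attached to C7, in the propanoyl member a carbonyl carbon. That leaves some things open. How high is each barrier? How long are the forming and breaking bonds at each transition state? What charge sits on C7 there, and where does the step end?

Take the energy to begin with. What follows is electronic energy at ωB97M-V/def2-TZVP on geometries from B3LYP-D3(BJ)/def2-SVP in the gas phase wherever nothing else is named, with each barrier counted from the reactant at its lowest located minimum. In the calculation, going from the propanoyl member to the acetoxy member raises the barrier in electronic energy above the reactant at its lowest located minimum at ωB97M-V/def2-TZVP//B3LYP-D3(BJ)/def2-SVP in the gas phase by 4.0 kcal/mol, from 44.6 kcal/mol to 48.6 kcal/mol.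

Now to the two transition states. By bond order is meant the Wiberg bond order in the IAO basis, by charge the IAO charge, at B3LYP-D3(BJ)/def2-SVP. On their place along the path, the transition state is central in both members.

The atom carrying the varied group is C7. How long is the breaking bond C4-C7 in each member? C4-C7 at the transition state of the acetoxy member, 2.24 Å, is shorter than that bond at the transition state of the propanoyl member, 2.32 Å. Then the new bond between C8 and C3, at the other side of the ring: how long is it? C8-C3 at the transition state of the acetoxy member, 2.29 Å, is shorter than that bond at the transition state of the propanoyl member, 2.38 Å. Within each member, which of the two has come further? C4-C7 is further along than C8-C3 at the transition state of the propanoyl member, and at the transition state of the acetoxy member, C8-C3 is less advanced than C4-C7.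

Back to the atom that carries the group: what charge does C7 hold at the saddle point? The charge on C7 at the transition state of the propanoyl member, -0.03 e, is more negative than that at the transition state of the acetoxy member, 0.21 e. For three more of the reacting carbons, the two members are about the same in the charge on C8, the charge on C4 and the charge on C3, all at the transition state.

And where does the step end, once the new double bonds stand in both products? The reaction energy in electronic energy between the separate, relaxed molecules of the two sides at ωB97M-V/def2-TZVP//B3LYP-D3(BJ)/def2-SVP in the gas phase for the propanoyl member, -1.7 kcal/mol, and that for the acetoxy member, -1.9 kcal/mol, are about the same.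

Now, does the C4-C7 distance at the transition state go along with the barrier in this pair?

In this pair the lower barrier in electronic energy above the reactant at its lowest located minimum at ωB97M-V/def2-TZVP//B3LYP-D3(BJ)/def2-SVP in the gas phase goes with the longer C4-C7 distance at the transition state.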